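Two methyl groups on the carbon of one molecule and a trifluoromethyl group on the carbon of the other stand next to the reacting atoms in `C[C:1](C)=[N+:2]=[N-:5].FC(F)(F)[C:6]#[N:7]>>C[C:1]1(C)[N:2]=[N:5][N:7]=[C:6]1C(F)(F)F`. As drawn, from left to right, this step is a 1,3-dipolar cycloaddition of a diazo compound to a nitrile.

The diazo compound, `C[C:1](C)=[N+:2]=[N-:5]`, is a chain of three atoms: C1, N2 and N5. C1 carries the two methyl groups and no hydrogen, and it is doubly bonded to N2. N2 is the middle atom of the chain and bears a formal plus charge. N5, at the end of the chain, bears a formal minus charge and has no substituent. The nitrile, `[N:7]#[C:6]C(F)(F)F`, has C6 triply bonded to N7. C6 carries the trifluoromethyl group with its three fluorines, and N7 is the bare end of the molecule. Neither molecule contains a ring as drawn.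

Two bonds form: C1-C6 joins the two carbons, and N5-N7 joins the two nitrogen ends. C1-N2 drops to a single bond, and C6-N7 drops to a double bond. N2-N5 is drawn as a double bond on each side of the arrow. C1, N2, N5, N7 and C6 are the reacting atoms, and at the saddle point they form a ring of five atoms.

The product, `C[C:1]1(C)[N:2]=[N:5][N:7]=[C:6]1C(F)(F)F`, is a neutral five-membered ring of two carbons and three nitrogens in an unbroken row. C1 is now a ring carbon with the two methyl groups, and C6 a ring carbon with the trifluoromethyl group and the double bond to N7.

In this class two molecules meet at the saddle point; level, geometries and harmonic frequencies: B3LYP-D3(BJ)/def2-SVP; ideal gases, 298.15 K, 1 atm each; barriers count from the separated molecules. The Gibbs free energy of activation is the electronic barrier plus the changes in zero-point energy and thermal enthalpy, plus the entropy term, which is minus the temperature times the change in entropy. This reaction's barrier: 3.9 kcal/mol in electronic energy, 17.2 kcal/mol in free energy; the correction is +13.3 kcal/mol. By itself the entropy term is +12.6 kcal/mol: two molecules that moved freely are one unit at the saddle point, and that motion is now vibration. In the 47 reactions counted for this class the median correction is +13.9 kcal/mol, four in five from +12.7 kcal/mol to +14.6 kcal/mol; here it lies inside that range. Among these reactions a correction of +13.9 kcal/mol brought the electronic barrier to the one in free energy, within a margin of 1.2 kcal/mol, in at least four cases in five. For this reaction the sum is 17.8 kcal/mol, the computed barrier 17.2 kcal/mol: a gap of 0.6 kcal/mol, inside the margin.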